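We begin at the board with what the forecaster had and what it lacked. It saw the structures, the bonds that change, the level, the medium and the question. It saw no number of the calculation, and neither have we, so far. Here is the drawing: `N#Cc1ccc([N:4]=[N+:3]=[N-:2])cc1.CO[CH:9]=[CH2:1]>>CO[C@H:9]1[N:4](c2ccc(C#N)cc2)[N:3]=[N:2][CH2:1]1`. The step drawn here, read from left to right, is a 1,3-dipolar cycloaddition of an azide to an alkene. Let us fix the names: partner A is `N#Cc1ccc([N:4]=[N+:3]=[N-:2])cc1`, which bears N2, N3 and N4, and partner B is `[CH2:1]=[CH:9]OC`, which bears C1 and C9.

What can we read off the structures? N4 is the azide nitrogen bonded to the aryl ring, and the ring carries a cyano group para to it. N3 is the central nitrogen and N2 the terminal one. C9 bears the methoxy group, and C1 is the methylene end of the double bond. N4 meets C9 and N2 meets C1, so two new bonds form. N4-N3 and C9-C1 each drop to a single bond. The product is a ring of five atoms.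

So we have three questions on the board. How long are the two new bonds at the top of the pass, where does that top sit along the path, and how high is it?

The forecaster reasoned that the methoxy group on C9 would push density onto C1. It expected the cyano group to lower the accepting orbital of the azide, with the larger coefficient of that orbital on N2. The forecaster concluded that the main interaction should run between C1 and N2. That bond should be the shorter one at the transition state, and N4-C9 should be noticeably longer. On the climb, the forecaster reasoned that the dipole would have to bend and the alkene would have to give up some conjugation with the methoxy group. It expected the pairing of these two molecules to ease the climb, and it reasoned that a start from a weakly bound complex would give a figure somewhat above a free-reactant one. The forecaster concluded that the transition state would be early, since both bonds should still be long and the ring should still be open.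

Now to the calculation. The saddle point has a single imaginary frequency of 316i cm-1, and the path has a single stage.

Take N4 and C9. The optimised structure has an N4-C9 distance of 2.30 Å at the transition state. The forecast of 2.42 Å for N4-C9 turned out 0.12 Å too long, which counts as a hit.

At the other end of the azide, the same structure has an N2-C1 distance of 2.04 Å. The forecast of 2.10 Å for N2-C1 turned out 0.06 Å too long, which counts as a hit.

For comparison, the finished ring has an N4-C9 distance of 1.46 Å at the product end of the path and an N2-C1 distance of 1.47 Å.

Distances alone leave us wanting an electronic measure, and we define it here: the charges are IAO charges and the bond orders are of Wiberg's kind, in the IAO basis, at B3LYP-D3(BJ)/def2-SVP. At the saddle point we read a bond order of 0.23 for N4-C9 at the transition state and a bond order of 0.44 for N2-C1. Inside the old framework, the calculation has a bond order of 1.36 for N4-N3, a bond order of 2.03 for N3-N2 and a bond order of 1.45 for C9-C1.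

Let us put those forming bonds on a scale from start to finish. N4-C9 has covered 24% of the way to its product bond order, and N2-C1 has covered 44% of the way to its product bond order. On average the two forming bonds stand at 34% of their change in bond order. Then the motion across the saddle: N4-C9 makes up 25% of the stretching of the two forming bonds in the imaginary mode, and N2-C1 makes up 75% of the stretching of the two forming bonds in the imaginary mode.

Now the look of the saddle point as a whole. The blind forecast that the transition state would be early holds: this is an early transition state.

Before any energy goes on the board, we settle the convention: unless the sentence names something else, read every energy as electronic energy at ωB97M-V/def2-TZVP on geometries from B3LYP-D3(BJ)/def2-SVP in the gas phase and every barrier as measured from the complex of the two partners.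

We write the frontier orbitals of the two partners beside each other: the gap from the HOMO of partner A to the LUMO of partner B at B3LYP-D3(BJ)/def2-SVP, 7.8 eV, is larger than the gap from the HOMO of partner B to the LUMO of partner A at B3LYP-D3(BJ)/def2-SVP, 4.2 eV.

Next comes the price of shape. The electronic distortion energy of partner B at B3LYP-D3(BJ)/def2-SVP in the gas phase, 7.0 kcal/mol, is smaller than that of partner A, 24.5 kcal/mol. The 24.5 kcal/mol of electronic energy to distort partner A, the 7.0 kcal/mol of electronic energy to distort partner B and the electronic interaction energy of -20.3 kcal/mol between them add up to the barrier of 11.2 kcal/mol in electronic energy above the separated molecules at B3LYP-D3(BJ)/def2-SVP in the gas phase.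

The whole step comes with a reaction energy that comes to -29.1 kcal/mol between the minima at the two ends of the path, in electronic energy at ωB97M-V/def2-TZVP//B3LYP-D3(BJ)/def2-SVP in the gas phase.

That leaves the height of the pass, and here the calculation gives a barrier of 21.7 kcal/mol above the complex of the two partners, in electronic energy at ωB97M-V/def2-TZVP//B3LYP-D3(BJ)/def2-SVP in the gas phase. The blind forecast of 19.0 kcal/mol for the barrier in electronic energy above the complex of the two partners at ωB97M-V/def2-TZVP//B3LYP-D3(BJ)/def2-SVP in the gas phase turned out 2.7 kcal/mol too low.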